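The ylide `CC/[CH:7]=[N+:5](/C)[CH2-:4]` has three atoms in its reacting chain. C4 is a bare methylene end with the formal negative charge, N5 carries a methyl group and the formal positive charge, and C7 carries an ethyl group and one hydrogen. The alkyne `CS[C:8]#[C:6]C` has two reacting atoms: C8 bears the methylthio group, and C6 bears a methyl group. Each end of the ylide must bond to one alkyne carbon, so a five-membered ring closes, and the ends of the two partners can be paired in two ways. The path named methylthio-bearing carbon at substituted carbon forms C7-C8 and C4-C6: `CC/[CH:7]=[N+:5](/C)[CH2-:4].CS[C:8]#[C:6]C>>CC[C@@H:7]1[N:5](C)[CH2:4][C:6](C)=[C:8]1SC`. Its product `CC[C@H:7]1[C:8](SC)=[C:6](C)[CH2:4][N:5]1C` holds the methylthio group on the ring carbon next to the ethyl-bearing C7, and the methyl group on the ring carbon next to the methylene C4. The path named methylthio-bearing carbon at unsubstituted carbon forms C7-C6 and C4-C8: `CC/[CH:7]=[N+:5](/C)[CH2-:4].CS[C:8]#[C:6]C>>CC[C@H:7]1[N:5](C)[CH2:4][C:8](SC)=[C:6]1C`. Its product `CC[C@@H:7]1[C:6](C)=[C:8](SC)[CH2:4][N:5]1C` has these two groups the other way round, with the methylthio group beside the methylene C4 and the methyl group beside the ethyl-bearing C7. In both products C6 and C8 stay joined by a double bond inside the ring, C7-N5 drops to a single bond, and N5 keeps its methyl group.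

The forecaster reasoned that the ylide would be the nucleophilic partner. The forecaster thought that the sulfur lone pair would polarise the triple bond and that C8 would be the carbon the nucleophilic end prefers to attack. The forecaster judged that the methylthio group beside the ethyl group on C7 would be a drawback of the substituted-carbon pairing. The forecaster reasoned that pairing C8 with the open end C4 would let the smaller methyl group sit beside C7. The forecaster expected that the methylthio-bearing carbon at unsubstituted carbon path would have the lower barrier. Unless something else is named, an energy here is an electronic energy at ωB97M-V/def2-TZVP on geometries from B3LYP-D3(BJ)/def2-SVP in the gas phase and a barrier is counted from the separated molecules. Concerning the two barriers, the blind forecast that the methylthio-bearing carbon at unsubstituted carbon path would have the lower barrier does not hold: the barrier in electronic energy above the separated molecules at ωB97M-V/def2-TZVP//B3LYP-D3(BJ)/def2-SVP in the gas phase on the methylthio-bearing carbon at unsubstituted carbon path, 0.4 kcal/mol, and that on the methylthio-bearing carbon at substituted carbon path, -0.1 kcal/mol, are about the same.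

Both paths pass through a transition state in which the reacting atoms form a ring of five atoms: C4, N5, C7 and the two alkyne carbons. The bond orders are of Wiberg's kind, in the IAO basis, at B3LYP-D3(BJ)/def2-SVP. How far has each forming bond come there? Take the pairing of C8 with C7. C7-C8 has covered 15% of the way to its product bond order at the transition state of the methylthio-bearing carbon at substituted carbon path, and C4-C6 has covered 20% of the way to its product bond order. At the transition state of the methylthio-bearing carbon at substituted carbon path, C4-C6 and C7-C8 are about equally far along. Now turn to the pairing of C8 with C4. C7-C6 has covered 19% of the way to its product bond order at the transition state of the methylthio-bearing carbon at unsubstituted carbon path, and C4-C8 has covered 16% of the way to its product bond order. C7-C6 and C4-C8 are about equally far along at the transition state of the methylthio-bearing carbon at unsubstituted carbon path. Across the pair, the transition state is early in both paths. The two paths are about the same in the mean share of their change in bond order that the two forming bonds have made and the synchronicity, all at the transition state.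

What remains is the gap between the two barriers, and the barrier in electronic energy above the separated molecules at ωB97M-V/def2-TZVP//B3LYP-D3(BJ)/def2-SVP in the gas phase of the methylthio-bearing carbon at substituted carbon path and that of the methylthio-bearing carbon at unsubstituted carbon path lie 0.5 kcal/mol apart, which counts as about the same. The methylthio-bearing carbon at substituted carbon path and the methylthio-bearing carbon at unsubstituted carbon path lie too close to name a winner. The two products differ only in the places of the methylthio and methyl groups on the ring. They are drawn with opposite hands at C7, but the hand is arbitrary, as each path gives both mirror images of its product. The reaction energy in electronic energy between the separate, relaxed molecules of the two sides at ωB97M-V/def2-TZVP//B3LYP-D3(BJ)/def2-SVP in the gas phase on the methylthio-bearing carbon at unsubstituted carbon path, -86.4 kcal/mol, and that on the methylthio-bearing carbon at substituted carbon path, -86.7 kcal/mol, are about the same. A second set of barriers comes from the method that supplied the geometries. The barrier in electronic energy above the separated molecules at B3LYP-D3(BJ)/def2-SVP in the gas phase on the methylthio-bearing carbon at unsubstituted carbon path, -3.0 kcal/mol, and that on the methylthio-bearing carbon at substituted carbon path, -3.5 kcal/mol, are about the same.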